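`C[Si](C)(C)C[C@@H:8]1[CH:9]=[CH:6][CH:4]=[CH:3]1`

One ring carbon, C8, carries both a hydrogen, H8, and a methylene group that bears a trimethylsilyl group, as the drawn reaction shows: `C[Si](C)(C)C[C@@H:8]1[CH:9]=[CH:6][CH:4]=[CH:3]1>>C[Si](C)(C)C[C:8]1=[CH:9][CH:6]=[CH:4][CH2:3]1`. The ring has five carbons. C8 is its one saturated ring carbon, and its ring neighbours are C9 and C3, each of them one end of a double bond. C9 is double-bonded to C6, C3 is double-bonded to C4, and a single bond joins C6 to C4. So the starting material is a cyclopentadiene with its substituent on the saturated carbon. Each of C9, C6, C4 and C3 carries one hydrogen. The silicon stands two bonds away from C8, with the methylene carbon between them, and none of its bonds changes in this reaction.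

Now read the product side. There the former H8 sits on C3, which carries two hydrogens and is the saturated ring carbon. C8 keeps the methylene group with its silicon, has no hydrogen, and is a double-bond carbon. So one hydrogen has to travel from a ring carbon to its neighbour, and nothing enters or leaves the molecule: starting material and product are isomers. H8-C8 breaks and H8-C3 forms. The double bonds change places around the ring: C8-C9 rises to a double bond, C9-C6 drops to a single bond, C6-C4 rises to a double bond, and C4-C3 drops to a single bond. The product again has two double bonds joined by one single bond, here C9-C6, and the substituent stands on one of those double bonds. The ring stays whole throughout. How high does the barrier to this hydrogen move stand?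

No structure was relaxed in a solvent: each number there rests on single points at the gas-phase geometries and is set against the gas phase; energies are electronic, at B3LYP-D3(BJ)/def2-SVP, the barrier counted from the minimum at the reactant end of the path; 0.5 kcal/mol or less counts as about the same. For this shift of H8 the calculation finds a barrier of 22.5 kcal/mol in the gas phase. In acetonitrile the conductor-like model lowers the barrier by 1.1 kcal/mol and SMD lowers it by 1.5 kcal/mol. In toluene the conductor-like model lowers the barrier by 0.6 kcal/mol and SMD lowers it by 0.8 kcal/mol. In the conductor-like model the barrier comes out about the same in acetonitrile and in toluene: 0.5 kcal/mol apart. The charges are IAO charges. The named atoms are the ring carbons C8, C9, C6, C4 and C3 with the travelling hydrogen (the former H8); at them H8-C8 breaks, H8-C3 forms, C8-C9 and C6-C4 rise to double bonds, and C9-C6 and C4-C3 drop to single bonds. Signs aside, the named atoms bear 0.20 e more charge at the transition state than at the reactant end of the path. Of every 100 steps computed alike whose named atoms bear over 0.10 e more charge, signs aside, at the transition state, acetonitrile in the conductor-like model lowers the barrier in 64, leaves it about the same in 20 and raises it in 16: this step is one of the 64 with the lower barrier; in SMD acetonitrile lowers this step's barrier.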